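`Cl[C:1]#[N+:5][N-:2]c1ccccc1.C[C@H](C(F)F)[CH:9]=[O:7]`

The bonds to be made and broken join the labelled atoms C1, N2, O7 and C9 in this step: `Cl[C:1]#[N+:5][N-:2]c1ccccc1.C[C@H](C(F)F)[CH:9]=[O:7]>>C[C@H](C(F)F)[C@H:9]1[N:2](c2ccccc2)[N:5]=[C:1](Cl)[O:7]1`. As drawn, from left to right, this step is a 1,3-dipolar cycloaddition of a nitrile imine to a carbonyl group.

The left side holds two molecules. The nitrile imine `Cl[C:1]#[N+:5][N-:2]c1ccccc1` is a chain of three atoms: C1 carries the chlorine and is drawn with a triple bond to N5, N5 bears a positive charge, and its neighbour N2 bears a negative charge and the phenyl ring. The other molecule, `C[C@@H]([CH:9]=[O:7])C(F)F`, is an aldehyde: C9 carries one hydrogen and a double bond to O7, and its remaining neighbour is a stereocentre with a methyl group, a hydrogen and a difluoromethyl group. On the right stands one molecule, `C[C@H](C(F)F)[C@@H:9]1[O:7][C:1](Cl)=[N:5][N:2]1c1ccccc1`, a five-membered ring that runs C9, N2, N5, C1, O7 and back to C9.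

Two bonds form: C1-O7 joins the chlorine-bearing carbon to the aldehyde oxygen, and N2-C9 joins the phenyl-bearing nitrogen to the aldehyde carbon. What is lost is one bond out of each of two multiple bonds: O7-C9 drops to a single bond, and C1-N5, drawn triple on the left, is drawn double in the ring. The charges drawn on N5 and N2 are gone from the product. C9 now carries O7, N2, its hydrogen and the side chain, and it is drawn as a new stereocentre. C1 carries O7 and the chlorine beside its double bond to N5.

The two levels differ in how the energy is computed, not in the structures: the geometries are those of B3LYP-D3(BJ)/def2-SVP; the energies are electronic, in the gas phase; each reaction energy is taken between the separate, relaxed molecules of the two sides. For this step the calculation gives a reaction energy of -57.2 kcal/mol at B3LYP-D3(BJ)/def2-SVP and of -64.1 kcal/mol at ωB97M-V/def2-TZVP; that is a shift of -6.9 kcal/mol. Among the 80 steps counted for this class, the median shift is -6.0 kcal/mol, with eight of ten between -7.6 kcal/mol and -5.0 kcal/mol; this step is not among those counted; it lies inside that span. On a further step of the class, the reaction energy at ωB97M-V/def2-TZVP is estimated as the one at B3LYP-D3(BJ)/def2-SVP less 6.0 kcal/mol, allowing 1.6 kcal/mol, that span's farthest reach from its median; the margin is on the shift between the two levels alone, not on how accurate either level is. For this step the rule yields -57.2 kcal/mol less 6.0 kcal/mol, that is -63.2 kcal/mol; at ωB97M-V/def2-TZVP the calculation gives -64.1 kcal/mol; the difference, 0.9 kcal/mol, is inside the margin; without the median shift the two values lie 6.9 kcal/mol apart.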